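Which groups sit on the reacting atoms of `[CH:1]#[N+:8][S-:4].CC[C:2](C(C)(C)C)=[O:5]>>CC[C@@:2]1(C(C)(C)C)[CH:1]=[N:8][S:4][O:5]1`? C1 carries one hydrogen and is bonded to N8. C2 carries an ethyl group and a tert-butyl group, and it is double-bonded to O5.

The step drawn here, read from left to right, is a 1,3-dipolar cycloaddition of a nitrile sulfide to a carbonyl group. This way round is one of two ways in which these two partners could add; calculation alone does not settle which way such partners take in an experiment.

What is each molecule? `[CH:1]#[N+:8][S-:4]` is the nitrile sulfide, a chain of C1, N8 and S4, with a triple bond between C1 and N8, a positive formal charge on N8 and a negative formal charge on S4. `CC[C:2](=[O:5])C(C)(C)C` is a ketone, and its carbonyl group is made up of C2 and O5.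

Which bonds change? C1-C2 forms, and S4-O5 forms. C2-O5 drops to a single bond. C1-N8, a triple bond in the reactant as drawn, is a double bond in the product as drawn.

What does the product look like? `CC[C@@:2]1(C(C)(C)C)[CH:1]=[N:8][S:4][O:5]1` has a five-membered ring of C2, C1, N8, S4 and O5, and it bears no formal charges. C2 now carries four different groups, and the drawing gives it one configuration.

The geometries are those optimised in the gas phase, and a solvent model enters by single-point energies on them; each barrier stands above the separated molecules; the barriers told here are electronic energies, all at B3LYP-D3(BJ)/def2-SVP. From the gas phase to a conductor-like polarizable continuum model of toluene this step's barrier goes from 15.8 kcal/mol to 18.0 kcal/mol, a shift of +2.2 kcal/mol with the change of medium. Across the 52 steps counted in this class, this change of medium moves the barrier by +1.9 kcal/mol in the median; +1.2 kcal/mol to +2.7 kcal/mol covers eight of ten steps; this step is not one of the counted; it lies within that span; such counts kept out most steps for which a remark of their own is given, as one is above. With a further step of the class in view, the barrier in the conductor-like model of toluene is estimated as the one in the gas phase plus 1.9 kcal/mol, plus or minus 0.8 kcal/mol, the span's greatest distance from the median; the margin takes up the spread of the shift: how near a continuum model comes to a real solvent is another matter. For the step at hand, 15.8 kcal/mol plus 1.9 kcal/mol gives 17.7 kcal/mol; the calculation in the conductor-like model of toluene gives 18.0 kcal/mol, and that leaves 0.3 kcal/mol, inside the margin; had nothing been added, 2.2 kcal/mol would lie between the two.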